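On the left of `CN(C)C(=O)[C@:8]1(C)[CH2:9][O:4][C:1]1=O>>CN(C)C(=O)[C:8](C)=[CH2:9].O=[C:1]=[O:4]`, C8 bears a methyl group and a dimethylamide group, C9 bears two hydrogens, and C1 bears a carbonyl oxygen.

As drawn, from left to right, this step is a loss of carbon dioxide from a beta-lactone ([2+2] cycloreversion to an alkene).

What is the reactant? It is a four-membered lactone ring of C8, C9, O4 and C1, in which C8 is joined to C9 and C1, and O4 links C9 to C1. C8 is a stereocentre as drawn.

Which bonds break? C8-C1 breaks, and C9-O4 breaks. These two bonds share no atom.

Which bonds gain order? C8-C9 rises to a double bond, and O4-C1 rises to a double bond.

Does either side carry a formal charge? No atom of the drawing does.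

What are the products? One is an unsaturated amide with a terminal methylene carbon, C9, on C8. The other is carbon dioxide, in which C1 carries O4 and its carbonyl oxygen.

The zero of every barrier is the reactant at its lowest located minimum; all barriers rest on electronic energies from B3LYP-D3(BJ)/def2-SVP; nothing was optimised in a solvent model: the gas-phase geometries are kept, and the energy in such a model is computed on them as they are.

This step's barrier stands at 40.6 kcal/mol in the gas phase and at 40.4 kcal/mol in a conductor-like polarizable continuum model of toluene, a shift of -0.2 kcal/mol with the change of medium.

In the class as counted, 172 steps, this change of medium moves the barrier by -2.1 kcal/mol in the median; -3.5 kcal/mol to -0.3 kcal/mol covers eight of ten steps; this step is one of the counted; it lies above that span.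

With a further step of the class in view, its barrier in the gas phase less 2.1 kcal/mol stands for the one in the conductor-like model of toluene; the margin that goes with the estimate is 1.8 kcal/mol, the span's greatest distance from the median; the margin is on the shift alone, not on how true the continuum model is; at 1.8 kcal/mol the margin is over half of the median's 2.1 kcal/mol: the rule says which way the barrier shifts rather than how far.

For the step at hand, 40.6 kcal/mol less 2.1 kcal/mol gives 38.5 kcal/mol, while the conductor-like model of toluene gives 40.4 kcal/mol; the gap, 1.9 kcal/mol, lies outside the margin; with nothing taken off the gap would be 0.2 kcal/mol: on this step the rule does worse than leaving the barrier as it is.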